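Read from the drawn structure, `C[C@H:4]1[CH:1]=[CH:9][CH2:6][N:5]=[N:7]1` is a six-membered ring in which the two nitrogen atoms N5 and N7 are joined by a double bond and flanked by two saturated carbons. C4 carries a methyl group and a hydrogen and is bonded to N7; C6 is a methylene carbon bonded to N5. Between C4 and C6 lies the ring's carbon-carbon double bond, C1-C9. The two ends of the carbon chain thus differ by one methyl group.

The products are `[CH2:6]=[CH:9]/[CH:1]=[CH:4]\C` and `[N:5]#[N:7]`. To reach them, C4-N7 breaks and C6-N5 breaks. In the drawn structures C4-C1 rises to a double bond, C9-C6 rises to a double bond, and C1-C9 drops to a single bond. The nitrogen atoms leave as a molecule of their own, joined by a triple bond.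

The stationary points of this step were optimised at one level only, and every other level enters as a single point on those structures. Two questions are open. How does the barrier differ when the energy is evaluated at another level? And how high is it at each? On conventions, the level is B3LYP-D3(BJ)/def2-SVP in the gas phase and the energies are given in electronic energy, unless something else is named; a barrier is counted from the reactant at its lowest located minimum.

The shifts are taken from the geometry's own level, beginning with its partner of the same name and a different basis set: in electronic energy in the gas phase, the change from B3LYP-D3(BJ)/def2-SVP to B3LYP-D3(BJ)/def2-TZVP//B3LYP-D3(BJ)/def2-SVP lowers the barrier, counted from the reactant at its lowest located minimum, by 1.6 kcal/mol. For the next level in the series, in electronic energy in the gas phase, the change from B3LYP-D3(BJ)/def2-SVP to M06-2X/6-31G(d)//B3LYP-D3(BJ)/def2-SVP raises the barrier, counted from the reactant at its lowest located minimum, by 3.3 kcal/mol. For the remaining one, in electronic energy in the gas phase, the change from B3LYP-D3(BJ)/def2-SVP to M06-2X/def2-TZVP//B3LYP-D3(BJ)/def2-SVP raises the barrier, counted from the reactant at its lowest located minimum, by 2.7 kcal/mol.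

The barriers themselves come in the same order: with the saddle point and the minima on both sides kept as optimised at B3LYP-D3(BJ)/def2-SVP, the barrier in electronic energy above the reactant at its lowest located minimum in the gas phase comes to 11.9 kcal/mol at B3LYP-D3(BJ)/def2-SVP, 10.3 kcal/mol at B3LYP-D3(BJ)/def2-TZVP, 15.2 kcal/mol at M06-2X/6-31G(d) and 14.6 kcal/mol at M06-2X/def2-TZVP.

The energy of the whole step is a separate matter. At the geometry's own level the loss of `N#N` has a reaction energy of -33.0 kcal/mol in electronic energy between the separate, relaxed molecules of the two sides at B3LYP-D3(BJ)/def2-SVP in the gas phase. The first single point yields a reaction energy of -38.9 kcal/mol in electronic energy between the separate, relaxed molecules of the two sides at B3LYP-D3(BJ)/def2-TZVP//B3LYP-D3(BJ)/def2-SVP in the gas phase. Next stands a reaction energy of -31.9 kcal/mol in electronic energy between the separate, relaxed molecules of the two sides at M06-2X/6-31G(d)//B3LYP-D3(BJ)/def2-SVP in the gas phase. The series closes with a reaction energy of -38.2 kcal/mol in electronic energy between the separate, relaxed molecules of the two sides at M06-2X/def2-TZVP//B3LYP-D3(BJ)/def2-SVP in the gas phase.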